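We draw `O=[S:2]1(=O)[CH2:7][CH:3]=[CH:1][C@@H:4]1C1CCC1` on the board and look at its five-membered ring. S2 carries two oxygens and is bonded to C7, a methylene end, and to C4, which bears the cyclobutyl group. C3 and C1, the double-bonded pair, sit between those two carbons. In this step C7-S2 and C4-S2 break, C7-C3 and C1-C4 each rise to a double bond, and C3-C1 drops to a single bond. Out come `O=S=O` and `C=C/C=C/C1CCC1`.

What would one expect from these structures? The forecaster pictured both carbon-sulfur bonds stretching in one event. It reasoned that the cyclobutyl group would slightly weaken the bond at C4. The forecaster concluded that the barrier would sit a little below that of the ring lacking this group. The forecaster reasoned that the step would trade two moderately weak carbon-sulfur bonds for a conjugated diene and stable sulfur dioxide. It judged that the electronic balance would stay positive.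

Let us fix our terms at the board: unless something else is named, an energy here is an electronic energy at ωB97M-V/def2-TZVP on geometries from B3LYP-D3(BJ)/def2-SVP in the gas phase, and a barrier is counted from the reactant at its lowest located minimum. We start from the bare saddle point, where the calculation arrives at a barrier of 32.7 kcal/mol in electronic energy above the reactant at its lowest located minimum at ωB97M-V/def2-TZVP//B3LYP-D3(BJ)/def2-SVP in the gas phase. The blind forecast of 35.0 kcal/mol for the barrier in electronic energy above the reactant at its lowest located minimum at ωB97M-V/def2-TZVP//B3LYP-D3(BJ)/def2-SVP in the gas phase came out 2.3 kcal/mol too high.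

Next we bring in zero-point energy, which gives a barrier of 30.8 kcal/mol in electronic energy with zero-point energy above the reactant at its lowest located minimum at ωB97M-V/def2-TZVP//B3LYP-D3(BJ)/def2-SVP in the gas phase. For enthalpy we write a barrier of 31.1 kcal/mol in enthalpy above the reactant at its lowest located minimum at ωB97M-V/def2-TZVP//B3LYP-D3(BJ)/def2-SVP in the gas phase. Free energy with harmonic modes brings us to a barrier of 30.2 kcal/mol in free energy (harmonic, 1 atm) above the reactant at its lowest located minimum at ωB97M-V/def2-TZVP//B3LYP-D3(BJ)/def2-SVP in the gas phase. Handling the low modes after Grimme, we have a barrier of 30.2 kcal/mol in free energy (low modes after Grimme, 1 atm) above the reactant at its lowest located minimum at ωB97M-V/def2-TZVP//B3LYP-D3(BJ)/def2-SVP in the gas phase.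

A standard state fixes the reference at which each species is counted: for a dissolved species it is a concentration, for a gas a pressure. On the molar reference, the harmonic treatment stands at a barrier of 30.2 kcal/mol in free energy (harmonic, 1 M) above the reactant at its lowest located minimum at ωB97M-V/def2-TZVP//B3LYP-D3(BJ)/def2-SVP in the gas phase. The Grimme treatment on that reference reads as a barrier of 30.2 kcal/mol in free energy (low modes after Grimme, 1 M) above the reactant at its lowest located minimum at ωB97M-V/def2-TZVP//B3LYP-D3(BJ)/def2-SVP in the gas phase.

Now we step across to the two separate molecules, where the calculation places a reaction energy in electronic energy between the separate, relaxed molecules of the two sides at ωB97M-V/def2-TZVP//B3LYP-D3(BJ)/def2-SVP in the gas phase that comes to 17.1 kcal/mol. On the overall balance, the blind forecast of 10.0 kcal/mol for the reaction energy in electronic energy between the separate, relaxed molecules of the two sides at ωB97M-V/def2-TZVP//B3LYP-D3(BJ)/def2-SVP in the gas phase came out 7.1 kcal/mol too low.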